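`F[C:4]([CH:7]=[CH2:6])=[CH2:5].C/[CH:9]=[CH:3]/[N+](=O)[O-]`

Question: in the cycloaddition of five dienes that differ only in the group on C4 with one and the same nitroalkene, how high are the barriers, and which other quantities change from member to member?

The bonds change in a ring of six reacting atoms: C6, C7, C4 and C5 from the diene, C9 and C3 from the nitroalkene. Two bonds form, C6-C3 and C5-C9. In the drawn structures C6-C7, C4-C5 and C3-C9 each drop to a single bond, and C7-C4 rises to a double bond. The fluoro member written out is `F[C:4]([CH:7]=[CH2:6])=[CH2:5].C/[CH:9]=[CH:3]/[N+](=O)[O-]>>C[C@@H:9]1[CH2:5][C:4](F)=[CH:7][CH2:6][C@H:3]1[N+](=O)[O-]`. The product is a cyclohexene that carries the nitro group on C3 and a methyl group on C9.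

What differs is the group on C4, an inner carbon of the diene. C4 is joined directly to C5, one of the two carbons that take up a new bond, and it is separated from C6 by C7. The dienes are `[CH2:6]=[CH:7][C:4](=[CH2:5])F`, `[CH2:6]=[CH:7][C:4](=[CH2:5])C#N`, `[CH2:6]=[CH:7][C:4](=[CH2:5])C`, `[CH2:6]=[CH:7][C:4](=[CH2:5])C(F)(F)F` and `[CH2:6]=[CH:7][C:4](=[CH2:5])Cl`. As drawn, two members bind C4 to a halogen atom, fluoro and chloro. The other three bind it to a carbon atom, cyano, methyl and trifluoromethyl. The nitroalkene `C/C=C/[N+](=O)[O-]` is common to all five.

How high are the barriers? For the energies, what follows is electronic energy at ωB97M-V/def2-TZVP on geometries from B3LYP-D3(BJ)/def2-SVP in the gas phase wherever nothing else is named, with each barrier counted from the separated molecules. Going through the members as neighbours, the barrier in electronic energy above the separated molecules at ωB97M-V/def2-TZVP//B3LYP-D3(BJ)/def2-SVP in the gas phase for the fluoro member, 17.4 kcal/mol, and that for the cyano member, 17.1 kcal/mol, are about the same. Next, the barrier in electronic energy above the separated molecules at ωB97M-V/def2-TZVP//B3LYP-D3(BJ)/def2-SVP in the gas phase for the cyano member, 17.1 kcal/mol, and that for the methyl member, 17.5 kcal/mol, are about the same. For the two carbon groups that remain side by side, the barrier in electronic energy above the separated molecules at ωB97M-V/def2-TZVP//B3LYP-D3(BJ)/def2-SVP in the gas phase for the methyl member, 17.5 kcal/mol, is higher than that for the trifluoromethyl member, 16.0 kcal/mol. Finally, the barrier in electronic energy above the separated molecules at ωB97M-V/def2-TZVP//B3LYP-D3(BJ)/def2-SVP in the gas phase for the trifluoromethyl member, 16.0 kcal/mol, and that for the chloro member, 16.8 kcal/mol, are about the same. Over the five members the calculation finds a range of 1.5 kcal/mol between the lowest and the highest value of the barrier in electronic energy above the separated molecules at ωB97M-V/def2-TZVP//B3LYP-D3(BJ)/def2-SVP in the gas phase in the series.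

Which other quantity changes from member to member? Take the reaction energy to begin with. The computed values stand in rising order of the reaction energy in electronic energy between the separate, relaxed molecules of the two sides at ωB97M-V/def2-TZVP//B3LYP-D3(BJ)/def2-SVP in the gas phase: the trifluoromethyl member, -51.8 kcal/mol; the chloro member, -49.9 kcal/mol, and the cyano member, -49.8 kcal/mol, and the methyl member, -49.7 kcal/mol, and the fluoro member, -48.9 kcal/mol, about the same.

Where on the way from reactants to product does the saddle point lie? For what is said on bonds, the bond orders are of Wiberg's kind, in the IAO basis, at B3LYP-D3(BJ)/def2-SVP. By that measure, the transition state is early in all five members.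

How long is the new bond at the diene end that is remote from the varied group? The optimised structures stand in rising order of the length of C6-C3 at the transition state: the trifluoromethyl member, 2.37 Å; the methyl member, 2.41 Å, and the chloro member, 2.42 Å, and the cyano member, 2.43 Å, and the fluoro member, 2.43 Å, about the same. What of the other new bond, the one next to C4? In the optimised saddle point, C6-C3 at the transition state of the trifluoromethyl member, 2.37 Å, is longer than C5-C9, 2.13 Å. At the other carbon-bound alkyl group, C6-C3 at the transition state of the methyl member, 2.41 Å, is longer than C5-C9, 2.11 Å, and C5-C9 is further along than C6-C3 at the transition state of the methyl member.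

How evenly do the bonds change? The five saddle points come in rising order of the synchronicity at the transition state: the fluoro member, 0.76, and the chloro member, 0.77, and the cyano member, 0.77, and the methyl member, 0.77, about the same; the trifluoromethyl member, 0.83.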